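Start with the groups in `C[CH:8]=[N+:9]=[N-:1].C/[CH:2]=[N:6]/C>>C[C@@H:8]1[N:9]=[N:1][N:6](C)[C@H:2]1C`: C8 carries a methyl group and a hydrogen, C2 carries the same pair, and N6 carries a methyl group. As drawn, from left to right, this step is a 1,3-dipolar cycloaddition of a diazo compound to an imine. What is each molecule? On your left stands the diazo compound, with C8 double-bonded to N9, a formal positive charge on N9 and a formal negative charge on the terminal N1. On your right stands the imine, with its double bond between C2 and N6. Which bonds change? C8-C2 forms, joining the two carbons, and N1-N6 forms, joining the end of the diazo group to the imine nitrogen. C8-N9 drops to a single bond, and C2-N6 drops to a single bond. What is new in the product? You now have a five-membered ring free of formal charges, in which C8 and C2 are stereocentres and N6 bears three single bonds. Electronic energies in the gas phase, barriers from the separated molecules; both levels on geometries from B3LYP-D3(BJ)/def2-SVP. From M06-2X/def2-TZVP to ωB97M-V/def2-TZVP this step's barrier goes from 20.3 kcal/mol to 18.6 kcal/mol: by -1.7 kcal/mol. The moves of 68 steps computed alike in its class have the median -1.8 kcal/mol; eight of ten moves range from -2.4 kcal/mol to -0.9 kcal/mol: this step lies inside that span. For a next step of this class computed alike: add the class's median to the barrier at M06-2X/def2-TZVP and allow for 0.9 kcal/mol: in eight of ten or more of these steps the sum lay that near the barrier at ωB97M-V/def2-TZVP. With nothing added this step's barriers at M06-2X/def2-TZVP and at ωB97M-V/def2-TZVP lie 1.7 kcal/mol apart; adding the median gives 18.5 kcal/mol and leaves 0.1 kcal/mol: within the allowance. This step is one of the 68 steps counted.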